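`FC(F)[C:1]([O:5][CH2:8][CH:2]=[CH2:9])=[S:3]>>FC(F)[C:1](=[O:5])[S:3][CH2:9][CH:2]=[CH2:8]`

`CC(C)[C:1]([O:5][CH2:8][CH:2]=[CH2:9])=[S:3]>>CC(C)[C:1](=[O:5])[S:3][CH2:9][CH:2]=[CH2:8]`

The two reactions shown share their class: either one, taken from left to right as drawn, is a [3,3] rearrangement of an O-allylic thiono compound to the S-allylic thiolo compound, drawn as one step.

One group is exchanged between the two drawings: the difluoromethyl member has a difluoromethyl group where the isopropyl member has an isopropyl group. The left-hand side of each reaction has an allyl chain attached to O5 through C8, and O5 is joined to C1, which also bears S3. The right-hand side has that chain attached to S3 through its other end, C9, and S3 is joined to C1, which also bears O5. The new bond is S3-C9, and the bond that is gone is O5-C8. C1-O5 rises to a double bond and S3-C1 drops to a single bond. In the chain, C8-C2 rises to a double bond and C2-C9 drops to a single bond. The exchanged group sits directly on C1 on both sides, on an atom whose bonds change.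

One definition serves both members: right-hand side less left-hand side, taken between the reactant and the product, each at its lowest located minimum; the structures of reactants and products were optimised once, in the gas phase, and both media use them; two reaction energies within 1.0 kcal/mol of each other are too close to call; otherwise the more negative one is named as the lower; neither the kind of energy nor the level changes: each number is an electronic reaction energy at B3LYP-D3(BJ)/def2-SVP.

The difluoromethyl member has a reaction energy of -10.9 kcal/mol in the gas phase, the isopropyl member one of -12.3 kcal/mol; the difference comes to 1.4 kcal/mol, and the lower value belongs to the isopropyl member.

The reaction energies in a conductor-like polarizable continuum model of acetonitrile are -11.4 kcal/mol (the difluoromethyl member) and -12.7 kcal/mol (the isopropyl member); the difference comes to 1.3 kcal/mol, and the lower value belongs to the isopropyl member.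

Run the isopropyl member's reaction forwards and the difluoromethyl member's backwards, on paper: the energy of that exchange is the isopropyl member's reaction energy less the difluoromethyl member's.

The difluoromethyl member's reaction energy shifts by -0.5 kcal/mol between the gas phase and the conductor-like model of acetonitrile; the isopropyl member's shifts by -0.4 kcal/mol; the difference reads -1.4 kcal/mol in the gas phase and -1.3 kcal/mol in the conductor-like model of acetonitrile and so changes by 0.1 kcal/mol.

Within the class (143 counted pairs from 121 reactions), the median shift of a reaction energy is 0.4 kcal/mol in size, the median change of a difference 0.3 kcal/mol; eight in ten differences change by 0.6 kcal/mol or less; a lower member can be named in the gas phase in 64 pairs: in the conductor-like model of acetonitrile the same member is lower in 52, the other in none, and the call is too close in 12; that count includes this pair.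

Given a further pair from this class, take the difference as it stands in the gas phase and use that value in the conductor-like model of acetonitrile: eight pairs out of ten stay within 0.6 kcal/mol; the lower member stays the lower in 52 of 64 pairs that can be ranked; one reaction energy alone shifts by 0.4 kcal/mol in the median, more than the 0.3 kcal/mol of a difference but short of double; what is measured is the change of medium, not the error of the continuum model.

For this pair the rule is off by 0.1 kcal/mol, a miss within the 0.6 kcal/mol that covers eight pairs in ten; the isopropyl member stays the lower member, in the gas phase and in the conductor-like model of acetonitrile.

How often such an estimate holds was counted on some computed cases of the class; for further cases it may hold less often.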